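`C=C[C:2]#[N+:7][O-:5].C/[CH:8]=[CH:9]/C=O`

How far along its path does the saddle point of this step lie, and where does that place it among the steps of its class?

The ring of atoms in which the bonds change is C2, N7, O5, C8 and C9, and the reaction as drawn holds all of them: `C=C[C:2]#[N+:7][O-:5].C/[CH:8]=[CH:9]/C=O>>C=C[C:2]1=[N:7][O:5][C@@H:8](C)[C@@H:9]1C=O`. As drawn, from left to right, this step is a 1,3-dipolar cycloaddition of a nitrile oxide to an alkene.

One molecule, `C=C[C:2]#[N+:7][O-:5]`, is the nitrile oxide. Its chain runs from a vinyl group to C2, from C2 by a triple bond to N7, and from N7 by a single bond to O5. N7 carries a formal positive charge and O5 a formal negative charge. The other molecule, `C/[CH:8]=[CH:9]/C=O`, is the alkene. Its double bond joins C8 and C9. C8 bears a methyl group and one hydrogen, and C9 bears an aldehyde group and one hydrogen. As drawn, the methyl group and the aldehyde group stand trans across that double bond.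

Two bonds form. C2-C9 is a new bond, and it joins the carbon of the nitrile oxide to the alkene carbon that bears the aldehyde group. O5-C8 is a new bond, and it joins the oxygen of the nitrile oxide to the alkene carbon that bears the methyl group. C2-N7 drops to a double bond. C9-C8 drops to a single bond. N7-O5 is drawn as a single bond on both sides of the arrow, and the product shows no formal charge on N7 or O5.

At the saddle point the reacting atoms form a ring of five atoms, and the carbonyl group of the aldehyde stands s-trans to the reacting C8-C9 double bond. The product, `C=C[C:2]1=[N:7][O:5][C@@H:8](C)[C@@H:9]1C=O`, has C2, N7, O5, C8 and C9 joined in a closed ring. In it, C2 still bears the vinyl group, C8 the methyl group and C9 the aldehyde group. N7 and O5 bear no group at all. The carbon-carbon double bond of the vinyl group stands next to C2, and the carbonyl group of the aldehyde stands next to C9. Both groups are drawn alike on the two sides of the arrow.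

Counted from the complex of the two partners, the energies are electronic, at B3LYP-D3(BJ)/def2-SVP in the gas phase; how far a bond has come is measured by the share made of its change in Wiberg bond order from end to end of the path. This step's barrier is 15.3 kcal/mol and its reaction energy -27.6 kcal/mol. The saddle point in numbers: C2-C9 2.22 Å (bond order 0.28) and O5-C8 2.21 Å (bond order 0.27). At the saddle point the two forming bonds have come 29% of their way on the mean; its class, 1,461 steps computed alike, has a median of 26%, with eight of ten from 21% to 31%: this step lies inside that span. Cut in two at their median reaction energy, -34.6 kcal/mol, these steps part so: the more downhill half has its saddle points at a median of 24%, the other half at 29%: in this class the bonds have come less far at the saddle points of the more downhill steps; this step is of the less downhill half. Its class beside two others computed alike, in the order of their median reaction energies; each gives that median and the median of how far the bonds have come at the saddle points: this step's class, 1,461 steps: -34.6 kcal/mol, 26%; a transfer of two hydrogens from an amine borane to a carbonyl group, 97 steps: -15.3 kcal/mol, 38%; a [1,7]-sigmatropic hydrogen shift, 67 steps: -3.7 kcal/mol, 49%. For steps of this kind the more reliable ωB97M-V/def2-TZVP puts the reaction energy about 10 kcal/mol lower than B3LYP-D3(BJ)/def2-SVP does, which would make it about -38 kcal/mol for this step. At ωB97M-V/def2-TZVP the median reaction energy for this step's class would be about -45 kcal/mol in place of -34.6 kcal/mol.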